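On seeing `C[NH:3][CH2:5][C@@H:7](C)[O:8]C` beside `C[NH:3][C@@H:7](C)[CH2:5][O:8]C`, the forecaster thought of two neighbours trading places. The methylamino nitrogen N3 sits on the methylene carbon C5, and the methoxy oxygen O8 sits on C7, the carbon that also carries a methyl group. In the product each heteroatom stands on the other carbon, and the bond that joins C5 to C7 is drawn the same on both sides. C7-N3 forms and C5-O8 forms, while C7-O8 breaks and C5-N3 breaks. The labelled reaction is `C[O:8][C@H:7](C)[CH2:5][NH:3]C>>C[O:8][CH2:5][C@H:7](C)[NH:3]C`.

What would the crossing point look like? The forecaster pictured a single four-centre arrangement in which nitrogen and oxygen would both bridge the two carbons. It reasoned that each heteroatom would have to lend a lone pair to its new carbon while its old bond stretched. Both carbons would then hold an extra partner, in a crude sense.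

How high would the barrier be? The forecaster judged such an arrangement to be poorly bonded, and it thought that neither migrating group was well suited to a shift of this kind. It expected no conjugation to make up for the cost. The alkyl groups might feed some electron density to the carbons, but the forecaster assumed that this would only soften the climb slightly. A barrier beyond thermal reach was what it expected.

Where on the path would the saddle point lie? The forecaster reasoned that the two isomers should be close in stability, so the step should be almost thermoneutral. It concluded that the transition state would sit midway, with all four bonds partly developed. The forming carbon-oxygen bond was expected to be partly closed, and the forming carbon-nitrogen bond was expected to be slightly longer because the forecaster thought of nitrogen as the larger atom.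

Now to the calculation, beginning with the geometry. The reacting atoms N3, C5, C7 and O8 form a ring of four atoms at the saddle point, and the path runs in one stage.

How close has nitrogen come to its new carbon? The optimised saddle point has C7-N3 measuring 1.62 Å at the transition state, to be set beside C7-N3 measuring 1.46 Å at the product end of the path. The blind forecast of 2.05 Å for C7-N3 at the transition state came out 0.43 Å too long. The bond that nitrogen gives up appears as C5-N3 measuring 1.58 Å, against C5-N3 measuring 1.45 Å at the reactant end of the path.

How close has oxygen come to C5? Here the structure shows C5-O8 measuring 2.34 Å at the transition state, where the finished bond is C5-O8 measuring 1.41 Å at the product end of the path. On that distance, the blind forecast of 2.00 Å for C5-O8 at the transition state came out 0.34 Å too short. As for the two contacts of oxygen, C5-O8 at the transition state, 2.34 Å, and C7-O8, 2.35 Å, are about the same.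

How far has each bond changed? A word on the measure: bond orders are Wiberg bond orders in the IAO basis and charges are IAO charges, at B3LYP-D3(BJ)/def2-SVP. On the nitrogen side, C7-N3 stands at 72% of its change in bond order at the transition state, and C5-N3 stands at 25% of its change in bond order. On the oxygen side, C7-O8 stands at 92% of its change in bond order, and C5-O8 stands at 9% of its change in bond order. Oxygen carries a charge of -0.39 e on O8 at the reactant end of the path and a charge of -0.74 e on O8 at the transition state. Nitrogen carries a charge of -0.40 e on N3 at the reactant end of the path and a charge of -0.21 e on N3 at the transition state. The saddle point has a synchronicity of 0.56 at the transition state.

Where does that put the saddle point between the two minima? On average the four forming and breaking bonds stand at 49% of their change in bond order at the transition state. Regarding its position, the blind forecast that the transition state would be central holds: the saddle point is central.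

What does the crossing cost? For the energies, what follows is electronic energy at ωB97M-V/def2-TZVP on geometries from B3LYP-D3(BJ)/def2-SVP in the gas phase wherever nothing else is named, with each barrier counted from the minimum at the reactant end of the path. Between the two isomers the computation gives a reaction energy in electronic energy between the minima at the two ends of the path at ωB97M-V/def2-TZVP//B3LYP-D3(BJ)/def2-SVP in the gas phase that comes to 0.8 kcal/mol. The exchange itself meets a barrier in electronic energy above the minimum at the reactant end of the path at ωB97M-V/def2-TZVP//B3LYP-D3(BJ)/def2-SVP in the gas phase that comes to 80.6 kcal/mol. The blind forecast of 72.0 kcal/mol for the barrier in electronic energy above the minimum at the reactant end of the path at ωB97M-V/def2-TZVP//B3LYP-D3(BJ)/def2-SVP in the gas phase came out 8.6 kcal/mol too low.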